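`CC[N:7]=[N+:3]=[N-:6].CCCC[C:8]#[CH:1]>>CCCC[c:8]1[n:7](CC)[n:3][n:6][cH:1]1`

`CC[N:7]=[N+:3]=[N-:6].CC(=O)OCC[C:8]#[CH:1]>>CC[n:7]1[n:3][n:6][cH:1][c:8]1CCOC(C)=O`

The two reactions shown share their class: either one, taken from left to right as drawn, is a 1,3-dipolar cycloaddition of an azide to an alkyne.

One change separates the two drawings: where the propyl member carries a propyl group, the acetoxymethyl member carries an acetoxymethyl group. Left-hand side of each: two separate molecules, ethyl azide in both, plus a terminal alkyne with its hydrogen on C1 and its chain on C8. Right-hand side of each: one molecule, a five-membered ring of N7, N3, N6, C1 and C8, with the ethyl group on N7 and the chain on C8. New on the right-hand side, in both members: the bonds N7-C8 and N6-C1. Gone from the left-hand side: the C8-C1 triple bond and the N7-N3 double bond, both now drawn as ring bonds, and the azide's formal charges, plus on N3 and minus on N6. Now the place of the changed group. A methylene carbon is bound to C8, and the changed group is bound to that methylene, on the alkyne on the left-hand side and on the ring on the right-hand side. That puts it one carbon away from C8, on no atom whose bonds change.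

A reaction energy is, for both members, the difference between the separate, relaxed molecules of the two sides, left-hand side subtracted from right-hand side; the reaction energies compared are electronic ones, from the single level B3LYP-D3(BJ)/def2-SVP; lower means more negative or less positive, and a lower member is named only where the two differ by more than 1.0 kcal/mol; structures are not part of the comparison: reactants and products are the gas-phase ones in both media. The propyl member's reaction energy in the gas phase amounts to -75.0 kcal/mol, the acetoxymethyl member's to -77.3 kcal/mol, so that the acetoxymethyl member lies 2.3 kcal/mol lower. Taken in a conductor-like polarizable continuum model of acetonitrile, the reaction energy is -77.4 kcal/mol in the propyl member's case and -78.7 kcal/mol in the acetoxymethyl member's; the difference comes to 1.3 kcal/mol, and the lower value belongs to the acetoxymethyl member. The acetoxymethyl member's reaction energy less the propyl member's equals the energy of an exchange on paper, in which the acetoxymethyl member's reaction runs forwards and the propyl member's backwards. The shifts from the gas phase to the conductor-like model of acetonitrile are -2.4 kcal/mol (the propyl member) and -1.4 kcal/mol (the acetoxymethyl member); the difference was -2.3 kcal/mol and becomes -1.3 kcal/mol: a change of 1.0 kcal/mol. For this class the count runs over 420 pairs, which draw on 327 reactions: one reaction energy shifts by 1.2 kcal/mol and a pair's difference by 0.4 kcal/mol (median sizes); in eight pairs out of ten the difference changes by 1.0 kcal/mol at most; 264 pairs can be ranked in the gas phase, and in the conductor-like model of acetonitrile the ranking is unchanged in 215, reversed in 1 and lost, as too close, in 48; this pair was itself counted. On a further pair from this class, the difference in the gas phase is kept as the estimate in the conductor-like model of acetonitrile, with 1.0 kcal/mol either way covering eight cases out of ten; the lower member stays the lower in 215 of 264 pairs that can be ranked; the 0.4 kcal/mol of a difference compares with 1.2 kcal/mol for a reaction energy on its own: at least double; whether the continuum model is right in itself, these counts do not say. Carried over unchanged, this pair's difference would be off by 1.0 kcal/mol, within the 1.0 kcal/mol allowed; and the acetoxymethyl member keeps the lower reaction energy from the gas phase to the conductor-like model of acetonitrile.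

How often such an estimate holds was counted on some computed cases of the class; for further cases it may hold less often.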